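`c1ccc(C[C@@H:6]([CH:2]=[CH2:9])[O:5][C:8]#[N:4])cc1`

Six atoms, C6, C2, C9, N4, C8 and O5, make up the ring of reacting atoms at the saddle point of the step `c1ccc(C[C@@H:6]([CH:2]=[CH2:9])[O:5][C:8]#[N:4])cc1>>c1ccc(C/[CH:6]=[CH:2]/[CH2:9][N:4]=[C:8]=[O:5])cc1`. As drawn, from left to right, this step is a [3,3]-sigmatropic rearrangement of an allylic cyanate or thiocyanate to an isocyanate or isothiocyanate. The reactant is an allylic cyanate with a single stereocentre. That centre is C6, which bears one hydrogen, a benzyl group, the oxygen O5 and a vinyl group. Within the vinyl group, C2 carries one hydrogen and is double-bonded to C9, a methylene end. O5 links C6 to C8, and C8 is the carbon of the cyano group, triple-bonded to the terminal nitrogen N4. Two chains therefore start at C6: one runs through O5 and C8 to N4, the other through C2 to C9. The phenyl ring and the methylene link of the benzyl group carry no label and take part in none of the bond changes. One bond forms and one breaks. The new bond N4-C9 joins the nitrogen to the methylene end, and O5-C6 breaks, which parts the oxygen from the stereocentre. Four further bonds change their order. C8-O5 rises to a double bond, and N4-C8 drops to a double bond. C6-C2 rises to a double bond, and C2-C9 drops to a single bond. What is new in the product, `[O:5]=[C:8]=[N:4][CH2:9]/[CH:2]=[CH:6]/Cc1ccccc1`, is an isocyanate group on the methylene carbon C9 and an E double bond between C6 and C2, each of these two carbons bearing one hydrogen, with the benzyl group on C6. Counted from the reactant at its lowest located minimum; in this class one molecule passes through the saddle point; all at B3LYP-D3(BJ)/def2-SVP in the gas phase, the geometries and harmonic frequencies too. Zero-point energy is what a molecule's vibrations keep at absolute zero; a barrier takes in its change from starting point to saddle point. A correction of -1.1 kcal/mol leads from 13.6 kcal/mol in electronic energy to 12.5 kcal/mol with zero-point energy. 168 reactions counted for the class: a median correction of -0.9 kcal/mol, four in five between -1.4 kcal/mol and -0.6 kcal/mol. Among these reactions a correction of -0.9 kcal/mol brought the electronic barrier to the one with zero-point energy, within a margin of 0.5 kcal/mol, in at least four cases in five. What the median correction gives here, 12.7 kcal/mol, misses the computed 12.5 kcal/mol by 0.2 kcal/mol: inside the margin.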